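`Fc1cc(F)cc([S@:6]([CH2:1][CH:9]=[CH2:2])=[O:5])c1`

As drawn, the reacting sulfur S6 bears the oxygen O5, an aryl ring with two fluorines and an allyl chain joined through C1, whose neighbour C9 is double-bonded to the terminal carbon C2: `Fc1cc(F)cc([S@:6]([CH2:1][CH:9]=[CH2:2])=[O:5])c1>>Fc1cc(F)cc([S:6][O:5][CH2:2][CH:9]=[CH2:1])c1`. Read across the arrow, C2-O5 forms and C1-S6 breaks; C9-C1 rises to a double bond, and C2-C9 and O5-S6 each drop to a single bond. The step drawn here, read from left to right, is a [2,3]-sigmatropic rearrangement of an allylic sulfoxide or selenoxide (the Mislow-Evans type).

The forecaster reasoned that the strong, polarized sulfur-oxygen link of the sulfoxide would be worth more than the bonds gained in exchange, and that the step would therefore be somewhat uphill. It thought the two fluorines would trim that cost by pulling electron density from sulfur. The forecaster argued that the cyclic saddle point would break the carbon-sulfur bond with only partial compensation from the forming carbon-oxygen bond. It expected a moderate barrier, lowered slightly by the electron-poor ring.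

Unless something else is named, an energy here is an electronic energy at ωB97M-V/def2-TZVP on geometries from B3LYP-D3(BJ)/def2-SVP in the gas phase, and a barrier is counted from the reactant at its lowest located minimum. The calculation places the saddle point at a barrier in electronic energy above the reactant at its lowest located minimum at ωB97M-V/def2-TZVP//B3LYP-D3(BJ)/def2-SVP in the gas phase that comes to 24.3 kcal/mol. On the height of this saddle point, the blind forecast of 23.0 kcal/mol for the barrier in electronic energy above the reactant at its lowest located minimum at ωB97M-V/def2-TZVP//B3LYP-D3(BJ)/def2-SVP in the gas phase was 1.3 kcal/mol too low, which counts as a hit.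

The zero-point energy is the next term, and with it the calculation arrives at a barrier in electronic energy with zero-point energy above the reactant at its lowest located minimum at ωB97M-V/def2-TZVP//B3LYP-D3(BJ)/def2-SVP in the gas phase that comes to 23.7 kcal/mol. Thermal terms lead on to a barrier in enthalpy above the reactant at its lowest located minimum at ωB97M-V/def2-TZVP//B3LYP-D3(BJ)/def2-SVP in the gas phase that comes to 23.2 kcal/mol. The free energy of activation is the difference in free energy between the saddle point and the reactant, the quantity that governs the rate of the step. The harmonic treatment gives a barrier in free energy (harmonic, 1 atm) above the reactant at its lowest located minimum at ωB97M-V/def2-TZVP//B3LYP-D3(BJ)/def2-SVP in the gas phase that comes to 24.4 kcal/mol. A change in the handling of the low modes brings a barrier in free energy (low modes after Grimme, 1 atm) above the reactant at its lowest located minimum at ωB97M-V/def2-TZVP//B3LYP-D3(BJ)/def2-SVP in the gas phase that comes to 24.2 kcal/mol. The standard state is the last choice, with a barrier in free energy (harmonic, 1 M) above the reactant at its lowest located minimum at ωB97M-V/def2-TZVP//B3LYP-D3(BJ)/def2-SVP in the gas phase that comes to 24.4 kcal/mol and a barrier in free energy (low modes after Grimme, 1 M) above the reactant at its lowest located minimum at ωB97M-V/def2-TZVP//B3LYP-D3(BJ)/def2-SVP in the gas phase that comes to 24.2 kcal/mol.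

The level of theory is the next variable, and with the saddle point and the minima on both sides kept as optimised at B3LYP-D3(BJ)/def2-SVP, the barrier in electronic energy above the reactant at its lowest located minimum in the gas phase comes to 12.0 kcal/mol at B3LYP-D3(BJ)/def2-SVP, 17.6 kcal/mol at B3LYP-D3(BJ)/def2-TZVP, 23.4 kcal/mol at M06-2X/def2-TZVP, 24.6 kcal/mol at ωB97X-D/def2-TZVP and 24.3 kcal/mol at ωB97M-V/def2-TZVP. Against the level of the geometries, in electronic energy in the gas phase, the change from B3LYP-D3(BJ)/def2-SVP to B3LYP-D3(BJ)/def2-TZVP//B3LYP-D3(BJ)/def2-SVP raises the barrier, counted from the reactant at its lowest located minimum, by 5.6 kcal/mol. Likewise, in electronic energy in the gas phase, the change from B3LYP-D3(BJ)/def2-SVP to M06-2X/def2-TZVP//B3LYP-D3(BJ)/def2-SVP raises the barrier, counted from the reactant at its lowest located minimum, by 11.4 kcal/mol. In the same way, in electronic energy in the gas phase, the change from B3LYP-D3(BJ)/def2-SVP to ωB97X-D/def2-TZVP//B3LYP-D3(BJ)/def2-SVP raises the barrier, counted from the reactant at its lowest located minimum, by 12.6 kcal/mol.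

Two continuum treatments of each of two solvents come last. Going from the gas phase to a conductor-like polarizable continuum model of acetonitrile at B3LYP-D3(BJ)/def2-SVP, in electronic energy, raises the barrier, counted from the reactant at its lowest located minimum, by 2.5 kcal/mol, and going from the gas phase to the SMD (solvation model based on density) continuum model of acetonitrile at B3LYP-D3(BJ)/def2-SVP, in electronic energy, raises the barrier, counted from the reactant at its lowest located minimum, by 1.8 kcal/mol. Going from the gas phase to a conductor-like polarizable continuum model of toluene at B3LYP-D3(BJ)/def2-SVP, in electronic energy, raises the barrier, counted from the reactant at its lowest located minimum, by 1.3 kcal/mol, and going from the gas phase to the SMD (solvation model based on density) continuum model of toluene at B3LYP-D3(BJ)/def2-SVP, in electronic energy, moves the barrier, counted from the reactant at its lowest located minimum, by 0.7 kcal/mol, which counts as about the same.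

Where the step leads is the remaining question. The path closes with a reaction energy in electronic energy between the minima at the two ends of the path at ωB97M-V/def2-TZVP//B3LYP-D3(BJ)/def2-SVP in the gas phase that comes to -1.7 kcal/mol. The same minima show a reaction energy in electronic energy between the minima at the two ends of the path at B3LYP-D3(BJ)/def2-SVP in the gas phase that comes to -11.8 kcal/mol. The separate molecules show a reaction energy in electronic energy between the separate, relaxed molecules of the two sides at ωB97M-V/def2-TZVP//B3LYP-D3(BJ)/def2-SVP in the gas phase that comes to -0.7 kcal/mol. The blind forecast of 4.0 kcal/mol for the reaction energy in electronic energy between the separate, relaxed molecules of the two sides at ωB97M-V/def2-TZVP//B3LYP-D3(BJ)/def2-SVP in the gas phase was 4.7 kcal/mol too high. In solution an allylic sulfoxide is as a rule more stable than its sulfenate, so that rearrangement usually runs slightly uphill.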